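`C[C:2]([N+](=O)[O-])=[CH2:9].FC(F)(F)[C:8](=[O:3])[O:4][OH:7]>>C[C@:2]1([N+](=O)[O-])[CH2:9][O:7]1.FC(F)(F)[C:8]([OH:3])=[O:4]`

`C[C:2]([N+](=O)[O-])=[CH2:9].C[C:8](=[O:3])[O:4][OH:7]>>C[C@:2]1([N+](=O)[O-])[CH2:9][O:7]1.C[C:8]([OH:3])=[O:4]`

The two reactions drawn here belong to one class: read from left to right, each is an epoxidation of an alkene by a peracid (the Prilezhaev reaction).

The single change between the two structures is the group on C8: the trifluoromethyl member carries a trifluoromethyl group there, the methyl member a methyl group. The alkene is the same in both members: C2 bears a methyl group and a nitro group and is doubly bonded to the methylene carbon C9. In each peracid, C8 is bonded to the carbonyl oxygen O3 and to O4, and O4 is bonded to O7, which holds H7. In both members, C9-O7 and C2-O7 form, O7-O4 and O7-H7 break, and H7-O3 forms. C9-C2 drops to a single bond, O4-C8 rises to a double bond, and C8-O3 drops to a single bond. The varied group stands on C8, an atom that neither gains nor loses a bond as drawn. It stands next to the atoms that change their bonds at the peracid's carbonyl end, O3 and O4, and further off from O7, C2 and C9. One product in both members is an epoxide, a three-membered ring that carries the methyl and nitro groups on one carbon. The other is a carboxylic acid: trifluoroacetic acid from the trifluoromethyl member, acetic acid from the methyl member.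

No structure is optimised anew in the solvent model: the geometries are the gas-phase ones; all barriers here are electronic energies from one level, B3LYP-D3(BJ)/def2-SVP; the two barriers have one kind of zero: the separated molecules; which barrier is the lower is said only for gaps over 1.0 kcal/mol.

In the gas phase one finds a barrier of 12.6 kcal/mol for the trifluoromethyl member and of 16.8 kcal/mol for the methyl member: the two lie 4.2 kcal/mol apart, and the trifluoromethyl member has the lower barrier.

In a conductor-like polarizable continuum model of toluene the calculation gives 11.5 kcal/mol for the trifluoromethyl member and 16.6 kcal/mol for the methyl member, a gap of 5.1 kcal/mol with the trifluoromethyl member as the lower.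

Set against the gas phase, the conductor-like model of toluene moves the trifluoromethyl member's barrier by -1.1 kcal/mol and the methyl member's by -0.2 kcal/mol; the gap, the methyl member's barrier less the trifluoromethyl member's, goes from +4.2 kcal/mol to +5.1 kcal/mol: a move of 0.9 kcal/mol.

Among 549 counted pairs that 402 reactions of the class form, a single barrier moves by a median of 0.8 kcal/mol, the gap of a pair by a median of 0.3 kcal/mol, signs left aside; eight of ten gaps keep within 0.7 kcal/mol; 388 of the pairs have a gap that is called in the gas phase: in the conductor-like model of toluene the order is kept in 357 of these, turned round in none and too close to call in 31; this pair is among those counted.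

Where a further pair of the class comes in, take the gap in the gas phase as the estimate of the gap in the conductor-like model of toluene, usually to within 0.7 kcal/mol; a barrier by itself moves by 0.8 kcal/mol in the median, at least twice as far as a gap (0.3 kcal/mol); the 0.7 kcal/mol comes from the spread of the gaps' moves and holds nothing of the error of the continuum model.

This pair's own move of the gap, 0.9 kcal/mol, lies beyond the 0.7 kcal/mol of eight in ten; and the order stands: the lower barrier is the trifluoromethyl member's in the gas phase and in the conductor-like model of toluene.

How often such an estimate holds was counted on some computed cases of the class; for further cases it may hold less often.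

With the geometries unchanged, a better level, ωB97M-V/def2-TZVP, gives gas-phase barriers of 24.9 kcal/mol for the trifluoromethyl member and 30.6 kcal/mol for the methyl member.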